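Student: What separates the two reaction energies of a step in which an azide meets an alkene?

Tutor: Start with the groups at the reacting atoms, read from the drawing: `Clc1cccc([N:4]=[N+:5]=[N-:9])c1.C[C:2](C)=[CH2:1]>>C[C:2]1(C)[N:4](c2cccc(Cl)c2)[N:5]=[N:9][CH2:1]1`. The step drawn here, read from left to right, is a 1,3-dipolar cycloaddition of an azide to an alkene. The azide, `[N-:9]=[N+:5]=[N:4]c1cccc(Cl)c1`, is a chain of three nitrogens, N4, N5 and N9, with the formal positive charge on N5 and the formal negative charge on N9. N4 carries a benzene ring, and that ring has a chlorine at the position meta to N4. The alkene, `[CH2:1]=[C:2](C)C`, has two unlike ends: C1 is a methylene end, and C2 carries two methyl groups. On the other side of the arrow stands one molecule, `C[C:2]1(C)[CH2:1][N:9]=[N:5][N:4]1c1cccc(Cl)c1`, with a five-membered ring made of N4, N5, N9, C1 and C2, and it carries no formal charges. Two bonds form: N4-C2 joins the nitrogen bearing the aryl group to the carbon bearing the methyl groups, and N9-C1 joins the terminal nitrogen of the azide to the methylene end. No bond breaks as drawn. The double bond C2-C1 drops to a single bond, and N4-N5 drops to a single bond as well. In the ring, the aryl group on N4 and the two methyl groups on C2 stand on adjacent atoms.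

Throughout this class two molecules become one; the geometries, the harmonic frequencies and the energies all come from one level, B3LYP-D3(BJ)/def2-SVP in the gas phase; the two reaction energies told here are taken between the separate, relaxed molecules of the two sides, as the product side's energy less the reactant side's; free energies are for ideal gases at 298.15 K, each species at 1 atm. The electronic reaction energy of this step, -26.0 kcal/mol, becomes -9.1 kcal/mol in free energy: the correction amounts to +16.9 kcal/mol. The entropy term alone comes to +13.8 kcal/mol: the product is one molecule where two moved and turned freely, and that motion is now vibration; the remaining +3.1 kcal/mol of the correction comes from zero-point energy and thermal enthalpy. Leaving the class aside and counting all 22,021 computed steps in which two molecules become one, none larger than 28 non-hydrogen atoms, the median correction is +18.1 kcal/mol, four in five from +16.1 kcal/mol to +19.7 kcal/mol; without a class to go by, the estimate is the electronic reaction energy plus 18.1 kcal/mol, give or take 2.0 kcal/mol. That margin comes from the classes counted, most of them cycloadditions, and does not hold for every class: many steps that join two molecules add only about 15 kcal/mol. In this class by itself 636 steps are counted: a median correction of +17.5 kcal/mol, with four in five from +16.6 kcal/mol to +18.5 kcal/mol; the step told here stands inside that range. The reaction energy in free energy of a further step of this class is estimated by its electronic reaction energy plus 17.5 kcal/mol, the margin being 1.0 kcal/mol, that range's farthest reach from its median; the margins told here describe the correction's spread, not the reaction energy's accuracy. On this step the coarser rule gives -7.9 kcal/mol against -9.1 kcal/mol computed: 1.2 kcal/mol apart, inside the coarser rule's margin of 2.0 kcal/mol. By the class's rule the estimate is -26.0 kcal/mol plus 17.5 kcal/mol, or -8.5 kcal/mol: a gap of 0.6 kcal/mol to the computed -9.1 kcal/mol, inside that rule's margin of 1.0 kcal/mol; on this step the class's rule is the closer of the two.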